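Let's begin at the reactant end of the path, before any bond has started to change. What do you see there? Two molecules of one and the same ketene, and the reaction as drawn runs `O=[C:8]=[CH:9]Cl.ClC=[C:2]=[O:6]>>O=[C:8]1[C@@H:9](Cl)/[C:2](=C\Cl)[O:6]1`. As drawn, from left to right, this step is a [2+2] cycloaddition of two ketenes to a 4-alkylidene beta-lactone (the diketene type).

Look at the left-hand molecule, `O=[C:8]=[CH:9]Cl`. Its central carbon is C8, with a double bond to an unlabelled oxygen and a double bond to C9. And what does C9 carry? One hydrogen and one chlorine. Now take the right-hand molecule, `ClC=[C:2]=[O:6]`. Here the central carbon is C2, with a double bond to O6 and a double bond to an unlabelled carbon. That unlabelled carbon carries this molecule's hydrogen and chlorine. You therefore have a chlorine directly on C9 in one molecule, and a chlorine on the neighbour of C2 in the other.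

Which bonds must change to get from left to right? Two bonds form. C9-C2 forms, joining the chlorine-bearing carbon of the left-hand ketene to the central carbon of the right-hand one. C8-O6 forms, joining the central carbon of the left-hand ketene to the oxygen of the right-hand one. Each molecule gives up one double bond: C9-C8 drops to a single bond, and C2-O6 drops to a single bond. What stays as drawn? The double bond from C8 to its unlabelled oxygen, and the double bond from C2 to the unlabelled carbon with its hydrogen and chlorine.

Now read the product, `O=[C:8]1[O:6]/[C:2](=C/Cl)[C@@H:9]1Cl`. It holds a four-membered ring. Walk round that ring: C8 is bonded to C9, C9 to C2, C2 to O6, and O6 back to C8. What hangs off it? C8 carries its unlabelled oxygen as a carbonyl group. C9 keeps its hydrogen and its chlorine, and it is now a stereocentre, drawn with one definite configuration. C2 carries the double bond to the unlabelled carbon, outside the ring. O6 carries nothing beyond its two ring bonds. The two chlorines end up on either side of C2: one on C9, the other on the carbon doubly bonded to C2.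

A bond's progress is the share made of its change in Wiberg bond order from end to end of the path; the energies, electronic, in the gas phase, at B3LYP-D3(BJ)/def2-SVP, count from the complex of the two partners. This step's barrier is 18.6 kcal/mol and its reaction energy -32.4 kcal/mol. The saddle point has C9-C2 at 1.92 Å (bond order 0.45) and C8-O6 at 2.32 Å (bond order 0.13). There the two forming bonds have come 29% of their way on the mean; in its class, 251 steps computed alike, the median is 33% and eight of ten lie between 26% and 44%: this step lies inside that span. Up to a reaction energy of -30.8 kcal/mol, their median, these steps make up the more downhill half, with saddle points at a median of 28%; the other half at 39%: in this class the bonds have come less far at the saddle points of the more downhill steps; this step is of the more downhill half. Its class beside two others computed alike, in the order of their median reaction energies; each gives that median and the median of how far the bonds have come at the saddle points: a 1,3-dipolar cycloaddition of an azide to an alkyne, 145 steps: -66.6 kcal/mol, 22%; this step's class, 251 steps: -30.8 kcal/mol, 33%; a Diels-Alder reaction of an azine with an alkene, 210 steps: -7.0 kcal/mol, 42%. Of every 100 steps of this step's class 97 have the bond in C9-C2's place further along at the saddle point, 0 the one in C8-O6's place, and in 3 the two are level or no call can be made; in this step C9-C2 is the further along. A next step of this step's class has 11 points to allow for around the class's median: eight of ten or more of its steps keep within that; less far the more downhill that next step is. At the more reliable ωB97M-V/def2-TZVP the median reaction energy for the Diels-Alder reaction of an azine with an alkene would be about -13 kcal/mol in place of -7.0 kcal/mol.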